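Which bonds have to be made and broken here, label by label? Start from the reaction as drawn: `C[CH:2]=[C:8](O)O.C/[N:5]=[CH:3]\C>>C[N:5]1[C:8](O)(O)[CH:2](C)[CH:3]1C`. In this step a carbon-carbon bond forms, a carbon-nitrogen bond forms, a carbon-carbon double bond becomes a single bond and a carbon-nitrogen double bond becomes a single bond; the steps of its class, steps that start from two molecules, taken from a public data set and computed anew, all share this pattern of bonds between the same elements. Membership goes by the changing bonds and by which of them share an atom, not by what else the molecules bear; the largest member has 10 non-hydrogen atoms.

Now put the labels on those changes. Which new bonds do you have to make? C3-C2 forms, and N5-C8 forms. And the old ones? No bond breaks outright: C8-C2 drops to a single bond, and C3-N5 drops to a single bond. What sits at these atoms? In the alkene, C2 bears a methyl group and one hydrogen, while C8 bears two hydroxyl groups. In the imine, C3 bears a methyl group and one hydrogen, and N5 bears a methyl group. Do you have any formal charges to keep track of? Neither molecule carries one as drawn. What is new in the product? You get a four-membered ring of N5, C8, C2 and C3, with single bonds all round. C8 is now a ring carbon holding both hydroxyl groups and bonded to N5. N5 is a ring nitrogen with three bonds to carbon, its methyl group among them. C2 and C3 are now neighbours, each with its methyl group and one hydrogen.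

The geometries come from B3LYP-D3(BJ)/def2-SVP; the barriers, electronic energies in the gas phase, count from the separated molecules. This step's barrier is 47.4 kcal/mol at M06-2X/def2-TZVP and 45.5 kcal/mol at ωB97M-V/def2-TZVP: it moves by -1.9 kcal/mol. Of its class 85 steps are computed alike: for them that move has a median of -1.0 kcal/mol, and eight of ten lie between -2.0 kcal/mol and -0.4 kcal/mol: this step lies inside that span. Take the barrier at M06-2X/def2-TZVP of a next step computed alike and add the median of its class; the barrier at ωB97M-V/def2-TZVP should lie within 1.0 kcal/mol of that: of the steps counted, eight of ten or more bear that out. Taken as it is, this step's barrier at M06-2X/def2-TZVP misses the one at ωB97M-V/def2-TZVP by 1.9 kcal/mol; adding the median gives 46.4 kcal/mol and leaves 0.9 kcal/mol: within the allowance. The 85 steps counted include this step.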